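In `CCC[S:3][O:9][CH2:1][C:8]#[C:7]CC>>CCC[S@@:3]([C:7](CC)=[C:8]=[CH2:1])=[O:9]`, the bond C7-S3 has to be made and the bond C1-O9 has to be broken: what else happens at the reacting atoms, and how far does the barrier of this step depend on the kind of calculation?

As drawn, from left to right, this step is a [2,3]-sigmatropic rearrangement of a propargylic sulfenate to an allenyl sulfoxide.

Start with the reactant and read it from the sulfur end. S3 carries a propyl group and has a single bond to O9. O9 leads on by a single bond to C1, a methylene carbon, and C1 is joined by a single bond to C8. C8 and C7 are the two carbons of the triple bond, and C7 carries an ethyl group. The chain S3, O9, C1, C8, C7 is open in the reactant, and its two ends, S3 and C7, are not bonded to each other.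

C7-S3 is the new bond, and it joins those two ends. C1-O9 breaks. Three further bonds change their order as drawn. C8-C1 rises to a double bond. O9-S3 rises to a double bond. C7-C8, a triple bond in the reactant, is a double bond in the product. At the saddle point the reacting atoms S3, O9, C1, C8 and C7 form a ring of five atoms.

What is new in the product is the allene unit of C7, C8 and C1, with C8 between two double bonds, and the sulfoxide at S3, which bears O9, the propyl group and C7 and is drawn with a defined configuration. The propyl and ethyl groups carry no bond that changes.

The geometries come from B3LYP-D3(BJ)/def2-SVP; the barriers, electronic energies in the gas phase, count from the reactant at its lowest located minimum. This step's barrier is 24.8 kcal/mol at B3LYP/def2-SVP and 23.0 kcal/mol at B3LYP-D3(BJ)/def2-SVP: it moves by -1.8 kcal/mol. Over 66 steps of the class, computed alike, that change has a median of -2.3 kcal/mol; its middle eight tenths run from -4.0 kcal/mol to -1.1 kcal/mol: this step lies inside that span. In eight of ten or more of these steps the class's median, added to the barrier at B3LYP/def2-SVP, gave the barrier at B3LYP-D3(BJ)/def2-SVP to within 1.7 kcal/mol: on a next step of the class computed alike allow for that much. On this step itself 24.8 kcal/mol with the median added gives 22.5 kcal/mol, 0.5 kcal/mol from the 23.0 kcal/mol at B3LYP-D3(BJ)/def2-SVP: within that allowance; without the median added the miss is 1.8 kcal/mol; this step is itself among the 66 steps counted.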